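I read the drawing first: `[nH]1c2c(c(-c3cc([c:2]c(n3)NC3CCCCC3)OC[CH:3]=[CH2:4])c1)cccn2>>n1cccc2c(-c3nc([c:2]4c(c3)OC[CH:3][CH2:4]4)NC3CCCCC3)c[nH]c12`. C2 is the radical centre, a carbon of the pyridine ring with no hydrogen on it. One neighbour of C2 bears the ether oxygen of the allyl group. The other neighbour bears the cyclohexylamino group. The allyl group carries the double bond C4-C3. C4 is its terminal methylene, and C3 is the inner carbon, joined to the oxymethylene carbon.

What has to change? C4-C2 forms. C4-C3 drops to a single bond. In the product the radical centre is C3. What happens here is a closure of a six-membered ring by an aryl radical on an allyl group.

The forecaster judged the radical at C2 to be very reactive. It reasoned that turning the carbon-carbon pi bond into a strong bond to a ring carbon would release a lot of energy. From the structures one would expect an early transition state with C4 well separated from C2. The forecaster thought the short tether would have to bend to bring C4 to the radical orbital, and that this would cost some energy. Freezing the rotations of the allyl chain should add a further penalty to the free energy.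

I commit to the transition state now. It has C4-C2 at 2.24 Å at the saddle, beside C4-C3 measuring 1.35 Å at the saddle point. The guess of 2.30 Å for C4-C2 came out 0.06 Å too long. In the reactant I read a C4-C3 distance of 1.32 Å at the reactant end of the path. The product shows C4-C3 of length 1.48 Å at the product end of the path, with C4-C2 of length 1.51 Å at the product end of the path.

Now the height, and here gas-phase free energy (298 K, 1 atm, low modes treated after Grimme) is meant, measured from the path's first minimum. Behind the energies and geometries stands OrbMol v2, which is a neural network potential. The climb comes out as a 12.9 kcal/mol barrier. The blind guess of 9.8 kcal/mol for the barrier ended up 3.1 kcal/mol too low. Last I ask where the step lands, and the computation finds a reaction energy of -30.2 kcal/mol, between the path's two minima. The path was traced from a single initial conformer. The potential imitates ωB97M-V in def2-TZVPD.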